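`O=S(=O)(c1ccccc1)/[CH:6]=[CH:4]/[CH:9]=[CH2:2].N#C[C:1]#[C:7]C#N>>N#C[C:1]1=[C:7](C#N)[C@H:6](S(=O)(=O)c2ccccc2)[CH:4]=[CH:9][CH2:2]1`

`C[Si](C)(C)O/[CH:6]=[CH:4]/[CH:9]=[CH2:2].N#C[C:1]#[C:7]C#N>>C[Si](C)(C)O[C@@H:6]1[CH:4]=[CH:9][CH2:2][C:1](C#N)=[C:7]1C#N`

The two reactions drawn here belong to one class: read from left to right, each is a Diels-Alder reaction with an alkyne as the dienophile.

One group is changed between the two drawings, and it is the group on C6. In the phenylsulfonyl member, C6 is bonded to the sulfur of a phenylsulfonyl group; that sulfur also carries two oxygens and a phenyl ring. In the trimethylsiloxy member, C6 is bonded to an oxygen, and that oxygen is bonded to a silicon with three methyl groups.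

The rest of the drawing is common to both members. The diene is a chain of four carbons, C2, C9, C4 and C6, with double bonds at C2-C9 and C4-C6 and a single bond at C9-C4. C2 is an open methylene end. The alkyne is the same molecule in both reactions: a triple bond C1-C7 with a cyano group on each of its carbons.

In each reaction two bonds form, C2-C1 and C6-C7, and no bond breaks outright. C2-C9 and C4-C6 each drop to a single bond, C9-C4 rises to a double bond, and C1-C7 drops to a double bond.

The changed group therefore sits directly on a reacting atom, C6, one of the two diene carbons that take on a new bond.

Each product is a six-membered ring of C1, C7, C6, C4, C9 and C2. It has double bonds at C1-C7 and C9-C4, a cyano group on C1 and on C7, and a methylene at C2. C6 keeps its group and one hydrogen.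

Electronic energy and the gas phase apply to every barrier here; the zero of both barriers is the separated molecules; no structure is optimised anew for either level: the geometries are those of B3LYP-D3(BJ)/def2-SVP; no lower barrier is named where the two lie within 1.0 kcal/mol. The barriers at B3LYP/def2-SVP are 27.8 kcal/mol for the phenylsulfonyl member and 14.3 kcal/mol for the trimethylsiloxy member; between the two lies a gap of 13.5 kcal/mol, the trimethylsiloxy member being the lower. At B3LYP-D3(BJ)/def2-SVP the calculation gives 15.7 kcal/mol for the phenylsulfonyl member and 3.3 kcal/mol for the trimethylsiloxy member; the gap is 12.4 kcal/mol, and the lower barrier is the trimethylsiloxy member's. From B3LYP/def2-SVP to B3LYP-D3(BJ)/def2-SVP the phenylsulfonyl member's barrier moves by -12.1 kcal/mol and the trimethylsiloxy member's by -11.0 kcal/mol: the gap (the trimethylsiloxy member's barrier less the phenylsulfonyl member's) goes from -13.5 kcal/mol to -12.4 kcal/mol and so moves by 1.1 kcal/mol. Among 215 counted pairs that 239 reactions of the class form, a gap moves by 0.4 kcal/mol in the median where a barrier moves by 8.9 kcal/mol (sizes alone), and by 1.2 kcal/mol or less in eight pairs of ten; the order that is called at B3LYP/def2-SVP, in 133 pairs, stands at B3LYP-D3(BJ)/def2-SVP in 114, is turned round in none and is too close to call in 19; this pair is among those counted. With a further pair of the class in view, the estimate of the gap at B3LYP-D3(BJ)/def2-SVP is the gap at B3LYP/def2-SVP, to within 1.2 kcal/mol in eight cases of ten; a single barrier is another matter: its median move, 8.9 kcal/mol, is at least twice the gap's, 0.4 kcal/mol; these numbers are on the change of level alone, not on how true either level is. Worked on this pair: a move of 1.1 kcal/mol, within the allowance of 1.2 kcal/mol; and the order stands: the lower barrier is the trimethylsiloxy member's at B3LYP/def2-SVP and at B3LYP-D3(BJ)/def2-SVP.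

How often such an estimate holds was counted on some computed cases of the class; for further cases it may hold less often.

The barriers are better taken from ωB97M-V/def2-TZVP, which on the same geometries gives 21.8 kcal/mol for the phenylsulfonyl member and 10.8 kcal/mol for the trimethylsiloxy member.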